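Student: How far does the barrier of this step shift between two kinds of calculation, and what do I allow for on a next step like it?

Tutor: Start with the groups as drawn in `C=[C:5](/[CH:6]=[CH:2]\O)[CH:4](N)[NH2:8]>>[H]/[N:8]=[CH:4]\N.C=[C:5]=[CH:6][CH2:2]O`: C4 carries two amino groups, one of them the N8 nitrogen with H8 on it, and C5 beside it bears a methylene end and C6, which is double-bonded to C2, the carbon with the hydroxyl group. The bonds that change in this step: a carbon-hydrogen bond forms, a carbon-carbon bond breaks, a hydrogen-nitrogen bond breaks, a carbon-carbon single bond becomes a double bond, a carbon-nitrogen single bond becomes a double bond and a carbon-carbon double bond becomes a single bond; the members of its class, steps that start from one molecule, drawn from two public data sets and recomputed here, share this pattern. Of a structure only the changing bonds, and which of them have an atom in common, decide on membership; 10 non-hydrogen atoms is the largest member's size. The reactant is one molecule, a diene whose C2-C6 end is an enol. H8 passes from N8 to C2: N8-H8 breaks and C2-H8 forms. C4-C5 breaks, and this separates the skeleton into two molecules. C4-N8 rises to a double bond, C5-C6 rises to a double bond, and C2-C6 drops to a single bond. At the saddle point the reacting atoms C2, C6, C5, C4, N8 and H8 form a ring of six atoms. One product is formamidine, `[H]/[N:8]=[CH:4]\N`, in which C4 bears a hydrogen, an amino group and the new double bond to N8. The other is the allene `C=[C:5]=[CH:6][CH2:2]O`, in which C5 has double bonds on both sides and C2 bears two hydrogens and the hydroxyl group.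

The geometries come from B3LYP-D3(BJ)/def2-SVP; the barriers, electronic energies in the gas phase, count from the minimum at the reactant end of the path. This step's barrier reads 60.9 kcal/mol at M06-2X/def2-TZVP and 62.9 kcal/mol at ωB97M-V/def2-TZVP, a move by +2.0 kcal/mol. The 62 steps of its class computed alike show +1.4 kcal/mol in the median for that change, eight of ten between -0.2 kcal/mol and +2.1 kcal/mol: this step lies inside that span. The class's median move, +1.4 kcal/mol, is smaller than the allowance, so it is the allowance that counts; take the barrier at M06-2X/def2-TZVP of a next step computed alike and add the median of its class; the barrier at ωB97M-V/def2-TZVP should lie within 1.6 kcal/mol of that: it held in eight of ten or more of these steps. Left as it stands, this step's 60.9 kcal/mol at M06-2X/def2-TZVP lies 2.0 kcal/mol from its barrier at ωB97M-V/def2-TZVP; once the median is added the distance is 0.6 kcal/mol (the sum: 62.3 kcal/mol): within the allowance. This step is one of the 62 steps counted.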